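Let us begin with the ring of atoms in which the bonds change, and you can read its atoms straight from the reaction: `CC[C:9](C)=[N+:4]=[N-:7].C[Se][CH:2]=[CH2:3]>>CC[C@@:9]1(C)[N:4]=[N:7][CH2:3][C@@H:2]1[Se]C`. As drawn, from left to right, this step is a 1,3-dipolar cycloaddition of a diazo compound to an alkene. Which atoms make up that ring? At the saddle point the reacting atoms C9, N4, N7, C3 and C2 form a ring of five atoms.

What is each molecule? On the left you have the diazo compound, a chain of C9, N4 and N7, with a double bond from C9 to N4 and another from N4 to N7. N4 carries the formal positive charge and N7 the formal negative charge. C9 is the carbon end of this chain, and it bears a methyl group and an ethyl group. N7 is the terminal atom and bears no group at all. Beside it stands the alkene, with its double bond between C2 and C3. C2 bears a hydrogen and a methylseleno group: the selenium is bonded directly to C2 and carries a methyl group. C3 is a methylene end, with two hydrogens.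

Which bonds change? Two bonds form. C9-C2 forms between the carbon end of the diazo compound and the selenium-bearing carbon of the alkene, and N7-C3 forms between the terminal nitrogen and the methylene end. No bond breaks. C9-N4 drops to a single bond, and C2-C3 drops to a single bond. N4-N7 is drawn as a double bond on both sides of the arrow.

What comes out? The product is a neutral ring of five atoms, running C9, N4, N7, C3, C2 and back to C9. C9 is now bonded to N4 and C2 and still bears its methyl and ethyl groups, with no hydrogen on it. C2 still has its hydrogen and its methylseleno group. C3 is a ring methylene between N7 and C2. Both C9 and C2 are stereocentres as drawn.

Look once more at the reacting atoms. Three groups stand at the ends of C9-C2: the methyl and ethyl groups on C9 and the methylseleno group on C2. At the ends of N7-C3 you find two hydrogens on C3 and nothing on N7. How far have these two bonds come at the saddle point?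

At B3LYP-D3(BJ)/def2-SVP in the gas phase: electronic energies, counted from the complex of the two partners; a bond's progress is the share made of its change in Wiberg bond order between the path's two ends. The step has a barrier of 14.4 kcal/mol and a reaction energy of -29.2 kcal/mol. At the saddle point C9-C2 measures 2.29 Å (bond order 0.34) and N7-C3 measures 2.21 Å (bond order 0.33). 34%: so far, on the mean, the two forming bonds have come at the saddle point; over 657 steps of the class, computed alike, the median is 34%, and the middle eight tenths run from 27% to 39%: this step lies inside that span. These steps split at their median reaction energy, -23.3 kcal/mol: the more downhill half has its saddle points at a median of 32%, the other half at 37%: in this class the bonds have come less far at the saddle points of the more downhill steps; this step is of the more downhill half. Its class beside two others computed alike, in the order of their median reaction energies; each gives that median and the median of how far the bonds have come at the saddle points: 78 steps of the kind a Diels-Alder reaction with an alkyne as the dienophile: -54.9 kcal/mol, 29%; this step's own class, 657 steps: -23.3 kcal/mol, 34%; 42 steps of the kind a Chugaev elimination: +2.6 kcal/mol, 45%. On a next step of this step's class allow for 7 points to either side of the class's median: eight of ten or more of its steps lie within that; less far the more downhill that next step is. For steps of this kind the more reliable ωB97M-V/def2-TZVP puts the reaction energy about 8 kcal/mol lower than B3LYP-D3(BJ)/def2-SVP does, which would make it about -37 kcal/mol for this step. At ωB97M-V/def2-TZVP the median reaction energy for this step's class would be about -31 kcal/mol in place of -23.3 kcal/mol.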